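What has to happen in `CC[C:9]1=[CH:5][C@H:2]2[N:7]=[N:11][C@:10]1(C)[N:3]=[N:6]2>>CC[c:9]1[c:10](C)[n:11][n:7][cH:2][cH:5]1.[N:6]#[N:3]`, and what barrier does this step have?

The bonds that have to be broken are C10-N3 and N6-C2; the remaining changes are changes of bond order between atoms already joined. The step drawn here, read from left to right, is a retro-Diels-Alder loss of dinitrogen from the bicyclic adduct of an azine and an alkyne. The reactant has two bridgehead carbons, C2 and C10, joined by three bridges of two atoms each: the azo unit N3-N6, the azo unit N7-N11 and the alkene unit C9-C5. C2 bears one hydrogen and C10 a methyl group. On the alkene bridge, C9, bonded to C10, bears an ethyl group, and C5, bonded to C2, bears a hydrogen. With C10-N3 and N6-C2 broken, N3 and N6 leave as dinitrogen, and N3-N6 rises to a triple bond. The remaining atoms C2, C5, C9, C10, N11 and N7 make up the six-membered pyridazine ring of the product. In one drawing of that ring, C10-N11 and C2-N7 rise to double bonds, and N7-N11 drops to a single bond; in the other, C10-C9 and C2-C5 rise to double bonds, and C9-C5 drops to a single bond. C10 now bears the methyl group and C2 the hydrogen, as ring atoms with three neighbours each.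

The geometries come from B3LYP-D3(BJ)/def2-SVP; the barriers, electronic energies in the gas phase, count from the reactant at its lowest located minimum. At B3LYP/def2-SVP this step's barrier is 1.9 kcal/mol, at B3LYP-D3(BJ)/def2-SVP 1.8 kcal/mol: a move by -0.1 kcal/mol. The moves of 54 steps computed alike in its class have the median +0.1 kcal/mol; the middle eight tenths reach from -0.1 kcal/mol to +0.1 kcal/mol: this step lies at the lower edge of that span. In the median the class hardly moves, by +0.1 kcal/mol: what matters is the allowance; the barrier at B3LYP-D3(BJ)/def2-SVP of a next step computed alike is estimated by its barrier at B3LYP/def2-SVP with the class's median added, give or take 0.2 kcal/mol: in eight of ten cases or more a counted step stayed within the allowance. Before anything is added, this step's two barriers stand 0.1 kcal/mol apart; the class's median added gives a sum of 2.0 kcal/mol, 0.2 kcal/mol away: within the allowance; on this step the median added makes the miss larger, not smaller. This step is one of the 54 steps counted.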